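`F[C:7][F:9].CC(=O)N(C)[C:8]#[C:5]c1ccccc1>>CC(=O)N(C)[C:8]1=[C:5](c2ccccc2)[C:7]1(F)[F:9]`

`[F:9][C:7][F:2].O=[N+]([O-])c1ccc([C:8]#[C:5]c2ccccc2)cc1>>O=[N+]([O-])c1ccc([C:8]2=[C:5](c3ccccc3)[C:7]2([F:9])[F:2])cc1`

Taken from left to right as drawn, the one reaction is an addition of a singlet carbene to an alkyne (a cyclopropene forms) and so is the other.

The acetyl(methyl)amino member and the 4-nitrophenyl member share one partner on the left-hand side, a carbene whose carbon atom C7 carries two fluorine atoms. The second partner in each is an alkyne with the triple bond C8-C5 and a phenyl group on C5. Each left-hand side consists of these two separate molecules. Each right-hand side is one molecule, a cyclopropene, which contains every atom of the left-hand side. Its three-membered ring consists of carbon atoms alone. The ring atoms are C5, C7 and C8. Two bonds are new on the right-hand side, the single bonds C7-C8 and C7-C5. The triple bond C8-C5 of the left-hand side stands as a double bond in the ring, and no pair of bonded atoms comes apart. The one group that is changed is the group on C8. In the acetyl(methyl)amino member it is attached through a nitrogen atom, which is bonded directly to C8 and bears a methyl group and an acetyl group. In the 4-nitrophenyl member it is a benzene ring attached to C8 through one ring carbon, with the nitro group on the ring carbon opposite. On both sides of each reaction this group is bonded directly to C8, an atom whose bonds change.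

The same structures, those optimised at B3LYP-D3(BJ)/def2-SVP, are used at both levels; right-hand side less left-hand side, taken between the separate, relaxed molecules of the two sides: that is either member's reaction energy; the reaction energies compared are electronic ones, for the gas phase; two reaction energies within 1.0 kcal/mol of each other are too close to call; otherwise the more negative one is named as the lower. The reaction energies at B3LYP-D3(BJ)/def2-SVP are -64.7 kcal/mol (the acetyl(methyl)amino member) and -56.6 kcal/mol (the 4-nitrophenyl member); the difference comes to 8.1 kcal/mol, and the lower value belongs to the acetyl(methyl)amino member. At B3LYP-D3(BJ)/def2-TZVP, -56.6 kcal/mol is computed as the reaction energy of the acetyl(methyl)amino member, -49.8 kcal/mol as that of the 4-nitrophenyl member; the two differ by 6.8 kcal/mol, with the acetyl(methyl)amino member the lower. Subtracting the acetyl(methyl)amino member's reaction energy from the 4-nitrophenyl member's gives the energy of a formal exchange: the 4-nitrophenyl member's reaction forwards, the acetyl(methyl)amino member's backwards. The acetyl(methyl)amino member's reaction energy shifts by +8.1 kcal/mol between B3LYP-D3(BJ)/def2-SVP and B3LYP-D3(BJ)/def2-TZVP; the 4-nitrophenyl member's shifts by +6.8 kcal/mol; the difference between the two changes by 1.3 kcal/mol, from +8.1 kcal/mol to +6.8 kcal/mol. The count for this class covers 177 pairs built from 135 reactions: a pair's difference changes by a median of 0.4 kcal/mol, against 8.3 kcal/mol for a reaction energy alone, both as sizes; in eight pairs out of ten the change is 1.0 kcal/mol or less; a lower member can be named at B3LYP-D3(BJ)/def2-SVP in 79 pairs: at B3LYP-D3(BJ)/def2-TZVP the same member is lower in 55, the other in none, and the call is too close in 24; that count includes this pair. Looking ahead to the next pair of this class, the difference at B3LYP-D3(BJ)/def2-SVP serves as the estimate at B3LYP-D3(BJ)/def2-TZVP, to within 1.0 kcal/mol eight times out of ten; the ranking is kept in 55 of 79 ranked pairs; for a single reaction energy the median shift is 8.3 kcal/mol, two times the difference's 0.4 kcal/mol or more; the 1.0 kcal/mol reflects how the differences scatter, not how accurate either level is. For this pair the rule is off by 1.3 kcal/mol, a miss outside the 1.0 kcal/mol that covers eight pairs in ten; and the acetyl(methyl)amino member keeps the lower reaction energy from B3LYP-D3(BJ)/def2-SVP to B3LYP-D3(BJ)/def2-TZVP.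

How often such an estimate holds was counted on some computed cases of the class; for further cases it may hold less often.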